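Start with what the drawings show. The nitrile imine `C[C:5]#[N+:1][N-:4]c1ccccc1` carries a methyl group on its carbon end, C5, and a phenyl ring on its nitrogen end, N4. In one reaction its partner is methyl acrylate, `[CH2:8]=[CH:9]C(=O)OC`, with the methoxycarbonyl group on C9 and a bare methylene end at C8. In the other reaction its partner is propene, `[CH2:8]=[CH:9]C`, with a methyl group on C9 and the same methylene end. The ester reaction, atom by atom, is `C[C:5]#[N+:1][N-:4]c1ccccc1.COC(=O)[CH:9]=[CH2:8]>>COC(=O)[C@@H:9]1[C:5](C)=[N:1][N:4](c2ccccc2)[CH2:8]1`, and the propene reaction gives `C[C:5]1=[N:1][N:4](c2ccccc2)[CH2:8][C@H:9]1C`. In both, C5-C9 and N4-C8 form, and a five-membered ring closes. C9-C8 drops to a single bond, and C5-N1 drops from a triple to a double bond. In the ring, C5 keeps its methyl group and is double-bonded to N1, N4 keeps its phenyl ring, and C8 is a ring methylene. The one group that differs sits directly on C9, an atom that takes on a new bond to C5.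

The forecaster reasoned that an ester on C9 would pull electron density out of the alkene and would lower its empty orbital. It expected the electron-rich dipole to react with that alkene much more readily. The forecaster thought a methyl group on C9 would mildly raise the alkene's orbitals and would make the pairing with the dipole worse. The forecaster concluded that the methoxycarbonyl member would have the lower barrier, and it guessed a figure for the gap between the two.

The level is ωB97M-V/def2-TZVP//B3LYP-D3(BJ)/def2-SVP in the gas phase, the energies are given in electronic energy and a barrier is counted from the separated molecules, unless something else is named. On the ranking of the two, the blind forecast that the methoxycarbonyl member would have the lower barrier holds: the barrier in electronic energy above the separated molecules at ωB97M-V/def2-TZVP//B3LYP-D3(BJ)/def2-SVP in the gas phase for the methyl member, 6.8 kcal/mol, is higher than that for the methoxycarbonyl member, -0.5 kcal/mol. With the methoxycarbonyl group in place of the methyl group on C9, the barrier in electronic energy above the separated molecules at ωB97M-V/def2-TZVP//B3LYP-D3(BJ)/def2-SVP in the gas phase of the methoxycarbonyl member lies 7.3 kcal/mol below that of the methyl member. The blind forecast of 5.0 kcal/mol for the gap by which the methoxycarbonyl member would lie below the other, both barriers taken in electronic energy above the separated molecules at ωB97M-V/def2-TZVP//B3LYP-D3(BJ)/def2-SVP in the gas phase, came out 2.3 kcal/mol too small.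

Now to the transition states, one bond at a time. Bond orders are Wiberg bond orders in the IAO basis, at B3LYP-D3(BJ)/def2-SVP. Seen along the path as a whole, the transition state is early in both members. The bond to look at next is C5-C9, which forms right at the atom that carries the group. The two members are about the same in the mean share of their change in bond order that the two forming bonds have made, the share of its change in bond order that C5-C9 has made and the synchronicity, all at the transition state. The other end of the alkene is C8, and the bond forming there is N4-C8. The share of its change in bond order that N4-C8 has made at the transition state of the methyl member, 20%, is smaller than that at the transition state of the methoxycarbonyl member, 26%. For the two forming bonds taken against each other, N4-C8 and C5-C9 are about equally far along at the transition state of the methoxycarbonyl member.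

At the product end of the path, the reaction energy in electronic energy between the separate, relaxed molecules of the two sides at ωB97M-V/def2-TZVP//B3LYP-D3(BJ)/def2-SVP in the gas phase for the methyl member, -68.3 kcal/mol, and that for the methoxycarbonyl member, -67.3 kcal/mol, are about the same. Back at the barriers, the barrier in electronic energy above the separated molecules at B3LYP-D3(BJ)/def2-SVP in the gas phase for the methyl member, 3.4 kcal/mol, is higher than that for the methoxycarbonyl member, -4.0 kcal/mol.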